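How high is the barrier of the step `CCO[c:9]1nc[cH:4][n:7][n:1]1.CC(C)(F)[C:8]#[CH:6]>>CCO[c:9]1nc[cH:4][cH:6][c:8]1C(C)(C)F.[N:7]#[N:1]`, and which choices stand behind the number quoted for it?

C9-C8 and C4-C6 have to form, and C9-N1 and N7-C4 have to break. The two new bonds use the two ends of the alkyne in `[CH:6]#[C:8]C(C)(C)F`: C8 bears the carbon that holds the fluorine and two methyl groups, and C6 bears hydrogen. In the ring of `CCO[c:9]1nc[cH:4][n:7][n:1]1`, C9 bears the ethoxy group and stands next to N1, while C4 bears hydrogen and stands next to N7. N1 and N7 are bonded to each other, and they leave the ring as `N#N`. The two alkyne carbons take their place between C9 and C4, so C8 ends up beside the ethoxy-bearing C9 in `CCOc1ncccc1C(C)(C)F`.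

Three things are open. How high does the saddle point of this step stand? From which starting point is that height counted? And what do other levels give on the same structures?

As drawn, from left to right, this step is a Diels-Alder reaction of a triazine or pyridazine with an alkyne in which dinitrogen leaves in the same kinetic step. From the saddle point the path followed at this level leads down to the aromatic ring and dinitrogen and passes the bicyclic adduct's geometry without stopping at a minimum.

The height comes first, and an energy needs its terms. What follows is electronic energy at ωB97M-V/def2-TZVP on geometries from B3LYP-D3(BJ)/def2-SVP in the gas phase, with each barrier counted from the separated molecules, wherever nothing else is named. For this saddle point the calculation arrives at a barrier that comes to 25.2 kcal/mol above the separated molecules, in electronic energy at ωB97M-V/def2-TZVP//B3LYP-D3(BJ)/def2-SVP in the gas phase.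

A second count starts at the reactant end of the path, and from there the same saddle point presents a barrier that comes to 30.3 kcal/mol above the complex of the two partners, in electronic energy at ωB97M-V/def2-TZVP//B3LYP-D3(BJ)/def2-SVP in the gas phase. The distance between the two zeros can also be stated at the level of the geometries. Counted from the complex of the two partners the barrier in electronic energy at B3LYP-D3(BJ)/def2-SVP in the gas phase is 8.2 kcal/mol higher than counted from the separated molecules. One caution: in a basis of this size each partner borrows the other's basis functions once the two are close, which lowers the complex and the transition state by a few kcal/mol against the separated molecules (basis-set superposition).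

Now the level of theory. The structures stay as they are, and only the method that assigns them an energy changes. One set of structures, the saddle point and the minima on both sides as optimised at B3LYP-D3(BJ)/def2-SVP, gives a barrier in electronic energy above the separated molecules in the gas phase of 19.6 kcal/mol at B3LYP-D3(BJ)/def2-SVP, 28.5 kcal/mol at B3LYP/6-31G(d), 21.6 kcal/mol at PBE0-D3(BJ)/def2-TZVP, 28.2 kcal/mol at ωB97X-D/def2-TZVP and 25.2 kcal/mol at ωB97M-V/def2-TZVP. Each of these values can be read against the level that produced the geometries. Going from B3LYP-D3(BJ)/def2-SVP to B3LYP/6-31G(d)//B3LYP-D3(BJ)/def2-SVP, in electronic energy in the gas phase, raises the barrier, counted from the separated molecules, by 8.9 kcal/mol. Next, going from B3LYP-D3(BJ)/def2-SVP to PBE0-D3(BJ)/def2-TZVP//B3LYP-D3(BJ)/def2-SVP, in electronic energy in the gas phase, raises the barrier, counted from the separated molecules, by 2.0 kcal/mol. In the same comparison, going from B3LYP-D3(BJ)/def2-SVP to ωB97X-D/def2-TZVP//B3LYP-D3(BJ)/def2-SVP, in electronic energy in the gas phase, raises the barrier, counted from the separated molecules, by 8.6 kcal/mol.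

Where does the step lead? The step has a reaction energy that comes to -96.7 kcal/mol between the minima at the two ends of the path, in electronic energy at ωB97M-V/def2-TZVP//B3LYP-D3(BJ)/def2-SVP in the gas phase. The path shows a reaction energy that comes to -93.4 kcal/mol between the minima at the two ends of the path, in electronic energy at B3LYP-D3(BJ)/def2-SVP in the gas phase.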